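Which bonds have to be made and broken in the step `C[N-:9][N+:7]#[C:5]c1ccc([N+](=O)[O-])cc1.Br[C:2]#[CH:1]>>C[n:9]1[n:7][c:5](-c2ccc([N+](=O)[O-])cc2)[c:2](Br)[cH:1]1`, and what stands at each reacting atom as drawn?

The step drawn here, read from left to right, is a 1,3-dipolar cycloaddition of a nitrile imine to an alkyne.

The bonds to be made are C5-C2 and N9-C1, and no atom leaves its partner altogether. Two drawn triple bonds take part, C5-N7 in the nitrile imine and C2-C1 in the alkyne, and each is drawn as a double bond in the product.

The nitrile imine is `C[N-:9][N+:7]#[C:5]c1ccc([N+](=O)[O-])cc1`, with the reacting chain N9, N7 and C5. N9 carries the formal negative charge and a methyl group. N7 carries the formal positive charge and has no substituent. C5 carries a benzene ring with a nitro group in the para position.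

The alkyne is bromoethyne, `[CH:1]#[C:2]Br`. C2 carries the bromine and C1 carries the hydrogen.

The product `C[n:9]1[cH:1][c:2](Br)[c:5](-c2ccc([N+](=O)[O-])cc2)[n:7]1` is a pyrazole, a five-membered ring with two adjacent nitrogen atoms. The formal charges on N9 and N7 are gone in it. Of the two alkyne carbons, the bromine-bearing C2 bonds to C5 and the hydrogen-bearing C1 bonds to N9. This places the bromine on the ring carbon next to the carbon with the nitrophenyl group, and the hydrogen on the ring carbon next to the methylated nitrogen.

Reaction energies are differences between the separate, relaxed molecules of the two sides; the geometries come from B3LYP-D3(BJ)/def2-SVP and stay the same at both levels; all energies are electronic energies in the gas phase.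

For this step the calculation gives a reaction energy of -114.5 kcal/mol at M06-2X/def2-TZVP and of -120.7 kcal/mol at ωB97M-V/def2-TZVP; that is a shift of -6.2 kcal/mol.

Among the 384 steps counted for this class, the same change of level shifts the reaction energy by -4.0 kcal/mol in the median, by -5.1 kcal/mol to -3.1 kcal/mol in eight of ten; this step, one of those counted, lies under that span.

With a further step of this class in hand, the estimate of the reaction energy at ωB97M-V/def2-TZVP is the value at M06-2X/def2-TZVP less 4.0 kcal/mol; the margin is 1.1 kcal/mol, as far as that span reaches from the median; such a margin covers the move from one level to the other and says nothing of the error left at the second.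

Worked on this step, -114.5 kcal/mol less 4.0 kcal/mol makes -118.5 kcal/mol; the value computed at ωB97M-V/def2-TZVP is -120.7 kcal/mol; 2.2 kcal/mol apart, outside the margin.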